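The bonds to be made in `C=CC[N:4]=[N+:2]=[N-:3].C=CC(=O)[CH:8]=[CH2:6]>>C=CC[N:4]1[N:2]=[N:3][CH2:6][C@H:8]1C(=O)C=C` are N4-C8 and N3-C6; N4-N2 and C8-C6 each drop to a single bond. The step drawn here, read from left to right, is a 1,3-dipolar cycloaddition of an azide to an alkene.

The azide `C=CC[N:4]=[N+:2]=[N-:3]` carries its allyl group on N4, and N2 stands between N4 and the terminal N3. N2 bears the formal positive charge and N3 the formal negative charge. The alkene partner `C=CC(=O)[CH:8]=[CH2:6]` is a ketone with two vinyl groups on its carbonyl carbon; the reacting one is C8-C6, with C8 bonded to the carbonyl carbon and C6 a terminal methylene end. The new bonds join the two ends of the azide chain to the two carbons of that double bond: N4 to C8 and N3 to C6. The drawn product `C=CC[N:4]1[N:2]=[N:3][CH2:6][C@H:8]1C(=O)C=C` holds a ring of five atoms. Read around it, they are N4, N2, N3, C6 and C8. N2 and N3 are joined by a double bond in the drawing on both sides. C8 carries a hydrogen and the carbonyl group with the second vinyl group, and N4 keeps the allyl group. The allyl double bond and the second vinyl group are drawn alike on both sides. The transition state computed here is s-trans: the oxygen of the carbonyl group on C8 stands on the side of its bond to C8 away from the double bond C8-C6.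

Energies enter from here on: unless something else is named, an energy here is an electronic energy at B3LYP-D3(BJ)/def2-SVP in the gas phase and a barrier is counted from the complex of the two partners. The bond orders are of Wiberg's kind, in the IAO basis. Between the azide chain and C8-C6, the distances to read are N4-C8 and N3-C6. The point at 26% of the stretch of the path in which the bonds change has an electronic energy at B3LYP-D3(BJ)/def2-SVP in the gas phase of 13.5 kcal/mol above the complex of the two partners, with 2.36 Å for N4-C8 (bond order 0.12), 2.35 Å for N3-C6 (0.16).

Where does the transition state lie? The transition state comes at 48% of the stretch of the path in which the bonds change. How high does it stand? The computed climb comes out as a 17.7 kcal/mol barrier above the complex of the two partners, in electronic energy at B3LYP-D3(BJ)/def2-SVP in the gas phase, and beside it stands a 21.8 kcal/mol barrier above the complex of the two partners, in electronic energy at ωB97M-V/def2-TZVP//B3LYP-D3(BJ)/def2-SVP in the gas phase. What share of the change in the two forming bonds has happened there? The two forming bonds have made 37% of their change in bond order at the transition state, on average: by that measure (under 40% early, over 60% late) it is early; where it lies on the way, in per cent of the stretch, is another measure. The path runs in one stage.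

The distances N4-C8 and N3-C6 come up again at the next point of the path. The point at 49% of the stretch of the path in which the bonds change has an electronic energy at B3LYP-D3(BJ)/def2-SVP in the gas phase of 17.6 kcal/mol above the complex of the two partners, with 2.13 Å for N4-C8 (bond order 0.33), 2.06 Å for N3-C6 (0.43). At 49% of that stretch the path is not yet at its end: the energy there lies 38.1 kcal/mol above the minimum at the product end of the path. The calculation gives a reaction energy of -20.5 kcal/mol between the minima at the two ends of the path, in electronic energy at B3LYP-D3(BJ)/def2-SVP in the gas phase.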